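`CC(=O)/[CH:2]=[N+:4](/C)[O-:1].COC(=O)[C:8]#[C:9]C(F)(F)F`

An acetyl group and one hydrogen sit on C2 of the nitrone `CC(=O)/[CH:2]=[N+:4](/C)[O-:1]`. C2 is double-bonded to N4, which carries a methyl group and a formal positive charge, and N4 is bonded to O1, which carries a formal negative charge. The alkyne `COC(=O)[C:8]#[C:9]C(F)(F)F` has its triple bond between C8 and C9, with a methyl ester group on C8 and a trifluoromethyl group on C9, and neither alkyne carbon bears a hydrogen. The product side holds one molecule, `COC(=O)[C:8]1=[C:9](C(F)(F)F)[O:1][N:4](C)[C@H:2]1C(C)=O`. As drawn, from left to right, this step is a 1,3-dipolar cycloaddition of a nitrone to an alkyne.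

Two bonds form and none breaks. C2-C8 is a new carbon-carbon bond, between the carbon with the acetyl group and the carbon with the ester. O1-C9 is a new bond, between the nitrone oxygen and the carbon with the trifluoromethyl group. C2-N4 drops to a single bond. C8-C9 drops to a double bond, and this double bond lies inside the ring of the product. That ring has five atoms, in the order O1, N4, C2, C8, C9, with oxygen and nitrogen as neighbours. The two formal charges of the left side are absent on the right, where N4 is a neutral nitrogen with three single bonds, to O1, to C2 and to its methyl group. C2 has four different partners on the product side: hydrogen, the acetyl carbon, N4 and C8. It is a stereocentre, and the product is drawn with one configuration there.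

The geometries come from B3LYP-D3(BJ)/def2-SVP and stay the same at both levels; a reaction energy is the difference between the separate, relaxed molecules of the two sides; the energies are electronic, in the gas phase. This step's reaction energy is -53.8 kcal/mol at B3LYP-D3(BJ)/def2-SVP and -45.3 kcal/mol at B3LYP-D3(BJ)/def2-TZVP; the shift is +8.5 kcal/mol. Within the class, over 416 counted steps, the shift has a median of +7.6 kcal/mol, eight of ten from +6.4 kcal/mol to +8.9 kcal/mol; among those counted, this step lies inside that span. For a further step of this class, add 7.6 kcal/mol to its reaction energy at B3LYP-D3(BJ)/def2-SVP to estimate the one at B3LYP-D3(BJ)/def2-TZVP, give or take 1.3 kcal/mol (how far that span reaches from its median); the margin tells how well the one level can stand in for the other in this class, not how accurate either is. Worked on this step, -53.8 kcal/mol plus 7.6 kcal/mol makes -46.2 kcal/mol; the calculation at B3LYP-D3(BJ)/def2-TZVP has -45.3 kcal/mol, a gap of 0.9 kcal/mol, inside the margin. For steps much like this one the more reliable ωB97M-V/def2-TZVP puts the reaction energy about 10 kcal/mol lower than B3LYP-D3(BJ)/def2-TZVP does, which would make it about -55 kcal/mol for this step.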